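`FC(F)(F)/[CH:5]=[CH:4]/[CH:6]=[CH2:2].FC[CH:8]=[O:1]`

Two bonds have to be made, C5-C8 and C2-O1, and the drawing shows where: `FC(F)(F)/[CH:5]=[CH:4]/[CH:6]=[CH2:2].FC[CH:8]=[O:1]>>FC[C@H:8]1[C@@H:5](C(F)(F)F)[CH:4]=[CH:6][CH2:2][O:1]1`. As drawn, from left to right, this step is a hetero-Diels-Alder reaction of a diene with a heterodienophile.

Reading the structures the way a bench chemist does, C5 is the chain carbon carrying the trifluoromethyl group and C2 is the methylene end of the chain. C8 is the aldehyde carbon with the fluoromethyl group on it, and O1 is its oxygen. Nothing falls off either molecule. The rest of the drawing rearranges around the new bonds: C5-C4 drops to a single bond, C6-C2 drops to a single bond, C8-O1 drops to a single bond, and C4-C6 rises to a double bond. The product is a six-membered ring of O1, C2, C6, C4, C5 and C8.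

The calculation located the saddle point and the minima on both sides at B3LYP-D3(BJ)/def2-SVP, and every other level is a single point on those structures. At the saddle point the reacting atoms form a ring of six atoms, and the shape is endo. How high is the barrier on these structures? And how far does that number differ from one level to the next?

For the energies, unless the sentence names something else, read every energy as electronic energy at B3LYP-D3(BJ)/def2-SVP in the gas phase and every barrier as measured from the separated molecules. The step carries a barrier of 16.5 kcal/mol in electronic energy above the separated molecules at B3LYP-D3(BJ)/def2-SVP in the gas phase. Changing the basis set alone gives a barrier of 22.9 kcal/mol in electronic energy above the separated molecules at B3LYP-D3(BJ)/def2-TZVP//B3LYP-D3(BJ)/def2-SVP in the gas phase. Changing the functional on the basis set of the geometry gives a barrier of 20.1 kcal/mol in electronic energy above the separated molecules at ωB97X-D/def2-SVP//B3LYP-D3(BJ)/def2-SVP in the gas phase. That second functional with a different basis set brings a barrier of 24.4 kcal/mol in electronic energy above the separated molecules at ωB97X-D/6-311+G(d,p)//B3LYP-D3(BJ)/def2-SVP in the gas phase. A third functional, with the basis set of the first single point, shows a barrier of 23.6 kcal/mol in electronic energy above the separated molecules at ωB97M-V/def2-TZVP//B3LYP-D3(BJ)/def2-SVP in the gas phase.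

What about the two ends of the step, the product set against the starting molecules? The geometry's level has a reaction energy that comes to -29.1 kcal/mol in electronic energy between the separate, relaxed molecules of the two sides at B3LYP-D3(BJ)/def2-SVP in the gas phase. The change of basis set brings a reaction energy that comes to -19.5 kcal/mol in electronic energy between the separate, relaxed molecules of the two sides at B3LYP-D3(BJ)/def2-TZVP//B3LYP-D3(BJ)/def2-SVP in the gas phase. The second functional on the basis set of the geometry shows a reaction energy that comes to -34.5 kcal/mol in electronic energy between the separate, relaxed molecules of the two sides at ωB97X-D/def2-SVP//B3LYP-D3(BJ)/def2-SVP in the gas phase. With its other basis set there is a reaction energy that comes to -26.9 kcal/mol in electronic energy between the separate, relaxed molecules of the two sides at ωB97X-D/6-311+G(d,p)//B3LYP-D3(BJ)/def2-SVP in the gas phase. The third functional gives a reaction energy that comes to -28.4 kcal/mol in electronic energy between the separate, relaxed molecules of the two sides at ωB97M-V/def2-TZVP//B3LYP-D3(BJ)/def2-SVP in the gas phase.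

Now the barrier once more, each single point set against the level of the geometry. For the change of basis set, set against B3LYP-D3(BJ)/def2-SVP, B3LYP-D3(BJ)/def2-TZVP//B3LYP-D3(BJ)/def2-SVP raises the barrier, counted from the separated molecules, by 6.4 kcal/mol; both barriers are in electronic energy in the gas phase. For the change of functional, set against B3LYP-D3(BJ)/def2-SVP, ωB97X-D/def2-SVP//B3LYP-D3(BJ)/def2-SVP raises the barrier, counted from the separated molecules, by 3.6 kcal/mol; both barriers are in electronic energy in the gas phase. With that functional on its other basis set, set against B3LYP-D3(BJ)/def2-SVP, ωB97X-D/6-311+G(d,p)//B3LYP-D3(BJ)/def2-SVP raises the barrier, counted from the separated molecules, by 7.9 kcal/mol; both barriers are in electronic energy in the gas phase. For the third functional, set against B3LYP-D3(BJ)/def2-SVP, ωB97M-V/def2-TZVP//B3LYP-D3(BJ)/def2-SVP raises the barrier, counted from the separated molecules, by 7.1 kcal/mol; both barriers are in electronic energy in the gas phase.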